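`C[C:9](=[O:5])[N:6](C)[SiH2:4]C(F)(F)F>>C/[C:9]([O:5][SiH2:4]C(F)(F)F)=[N:6]\C`

`C[C:9](=[O:5])[N:6](C)[SiH2:4]C1CC1>>C/[C:9]([O:5][SiH2:4]C1CC1)=[N:6]\C`

Each of the two reactions drawn here, read from left to right, is a 1,3-shift of a silyl group from nitrogen to oxygen.

The one change between the two structures is the group on Si4: the trifluoromethyl member has a trifluoromethyl group there, and the cyclopropyl member has a cyclopropyl ring, attached through one of its three ring carbons. Apart from that group, the two starting molecules are drawn alike. Each is an acetamide. C9 is the carbonyl carbon, carrying a methyl group and a double bond to O5, and N6 carries a methyl group and the silyl group. Si4 carries two hydrogens and the group that varies.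

In both reactions, the Si4-O5 bond forms and the Si4-N6 bond breaks. The N6-C9 bond rises to a double bond, and the C9-O5 bond drops to a single bond. The varied group is bonded directly to Si4, the atom that moves from N6 to O5, and it travels with that atom. Its own bonds and its bond to Si4 stay as drawn.

Each product is a silyl imidate. C9 carries its methyl group, a single bond to O5 and a double bond to N6. N6 carries its methyl group, and O5 carries the silyl group.

Gaps of 1.0 kcal/mol or less are left uncalled; the two barriers have one kind of zero: the reactant at its lowest located minimum; the barriers are told in electronic energy, in the gas phase; no structure is optimised anew for either level: the geometries are those of B3LYP-D3(BJ)/def2-SVP.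

The trifluoromethyl member's barrier stands at 9.1 kcal/mol and the cyclopropyl member's at 15.2 kcal/mol at B3LYP-D3(BJ)/def2-SVP: the trifluoromethyl member has the lower one, by 6.1 kcal/mol.

The barriers at ωB97M-V/def2-TZVP are 6.7 kcal/mol for the trifluoromethyl member and 13.1 kcal/mol for the cyclopropyl member; between the two lies a gap of 6.4 kcal/mol, the trifluoromethyl member being the lower.

Going from B3LYP-D3(BJ)/def2-SVP to ωB97M-V/def2-TZVP, the barrier of the trifluoromethyl member moves by -2.4 kcal/mol, that of the cyclopropyl member by -2.1 kcal/mol; the cyclopropyl member's barrier less the trifluoromethyl member's makes a gap of +6.1 kcal/mol before the change and of +6.4 kcal/mol after, a move of 0.3 kcal/mol.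

For the 244 pairs counted in this class, which 171 reactions make up, a gap moves by 0.4 kcal/mol in the median where a barrier moves by 2.1 kcal/mol (sizes alone), and by 0.8 kcal/mol or less in eight pairs of ten; of the 162 pairs whose gap is called at B3LYP-D3(BJ)/def2-SVP, the order is kept at ωB97M-V/def2-TZVP by 134, turned round by none and too close to call for 28; this pair is one of those counted.

If a further pair of this class is in question, the gap at B3LYP-D3(BJ)/def2-SVP carries over to ωB97M-V/def2-TZVP as it is, within 0.8 kcal/mol in eight cases of ten; a barrier by itself moves by 2.1 kcal/mol in the median, at least twice as far as a gap (0.4 kcal/mol); the 0.8 kcal/mol comes from the spread of the gaps' moves and holds nothing of the error of either level.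

The gap of this pair moves by 0.3 kcal/mol, which lies within the 0.8 kcal/mol of eight in ten; the pair's order holds: the trifluoromethyl member has the lower barrier at B3LYP-D3(BJ)/def2-SVP and at ωB97M-V/def2-TZVP.

How often such an estimate holds was counted on some computed cases of the class; for further cases it may hold less often.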